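`N[c:7]1[cH:3][c:2](N)[nH][c:9]1N`

Each of C2, C7 and C9 bears an amino group, C3 bears a hydrogen, and the ring nitrogen, bonded to C2 and C9, bears a hydrogen too: `N[c:7]1[cH:3][c:2](N)[nH][c:9]1N>>N[C:7]1=[CH:3][C@:2]2(N)N[C@:9]12N`. The class of this step gathers steps that start from one molecule, drawn from two public data sets and recomputed alike, in each of which, as here, a carbon-carbon bond forms, an aromatic carbon-carbon bond becomes a double bond, two aromatic carbon-carbon bonds become single bonds and two aromatic carbon-nitrogen bonds become single bonds. The sorting looks at the changing bonds and at which of them share an atom, at nothing beyond in the molecule; the members hold up to 9 non-hydrogen atoms.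

What is the starting molecule? It is a pyrrole with three amino groups, a five-membered aromatic ring of four carbons and one nitrogen. C2 and C9 flank the nitrogen, and C3 and C7 complete the ring, C3 bonded to C2 and C7 bonded to C9.

Which bonds change? C2 and C9 are linked through the nitrogen, and the new bond C9-C2 forms across the ring. C9-C7 drops to a single bond, C2-C3 drops to a single bond, and C7-C3 rises to a double bond.

What is new in the product? It holds two new rings, a four-membered carbon ring and a three-membered ring with the nitrogen, and they share C9-C2. C2 and C9 are each bonded to four non-hydrogen atoms, among them the nitrogen of an amino group. The double bond C7-C3 bears an amino group at C7 and a hydrogen at C3.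

Counted from the minimum at the reactant end of the path: electronic energies, gas phase, geometries from B3LYP-D3(BJ)/def2-SVP throughout. Between B3LYP-D3(BJ)/def2-SVP and ωB97M-V/def2-TZVP this step's barrier moves by -2.6 kcal/mol: from 81.0 kcal/mol to 78.4 kcal/mol. In its class, 60 steps computed alike, the same change comes to -2.7 kcal/mol in the median and to between -3.5 kcal/mol and -1.8 kcal/mol in eight of ten: this step lies inside that span. Take the barrier at B3LYP-D3(BJ)/def2-SVP of a next step computed alike and add the median of its class; the barrier at ωB97M-V/def2-TZVP should lie within 0.9 kcal/mol of that: of the steps counted, eight of ten or more bear that out. With nothing added this step's barriers at B3LYP-D3(BJ)/def2-SVP and at ωB97M-V/def2-TZVP lie 2.6 kcal/mol apart; once the median is added the distance is 0.1 kcal/mol (the sum: 78.3 kcal/mol): within the allowance. This step is itself among the 60 steps counted.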